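Let us start with this reaction, and with what sits on the atoms that react: `COC(=O)c1cc[c:9]([C:6](=[O:5])[N-:2][Cl:3])cc1>>COC(=O)c1cc[c:9]([N:2]=[C:6]=[O:5])cc1.[Cl-:3]`. On the left you see an anion. N2 carries the formal negative charge, and it has two neighbours: the chlorine Cl3 and the carbonyl carbon C6. C6 has its double bond to O5, and its third neighbour is C9, a carbon of the benzene ring. What else is on that ring? A methyl ester group, para to C9, and it is drawn alike on both sides of the arrow. Now look at the right side. N2 has parted from Cl3 and stands between C9 and C6, and the chlorine is a free anion.

As drawn, from left to right, this step is a Hofmann rearrangement of an N-haloamide anion to an isocyanate and a halide ion.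

So what has to happen? Compare the two sides atom by atom, and you find one bond that forms, C9-N2, and two that break, C9-C6 and N2-Cl3. Also, C6-N2 rises to a double bond. Notice that C9 ends up on the very atom that held the chlorine. The drawing tells you which bonds change, and it leaves open where the barrier lies and in what sequence the changes come.

You need two conventions for the walk along the path. Energies are given in electronic energy at B3LYP-D3(BJ)/ma-def2-SVP (with p functions on hydrogen) in a conductor-like polarizable continuum model of water, unless something else is named, and a barrier is counted from the minimum at the reactant end of the path; the geometries were optimised in that medium too. Also, charges are IAO charges and bond orders are Wiberg bond orders in the IAO basis.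

Begin with C9-N2, the bond that has to form, and read C9-C6 and N2-Cl3 beside it. At 1% of the stretch of the path in which the bonds change the electronic energy at B3LYP-D3(BJ)/ma-def2-SVP (with p functions on hydrogen) in a conductor-like polarizable continuum model of water is 3.7 kcal/mol above the minimum at the reactant end of the path, with C9-N2 at 2.30 Å (bond order 0.04), C9-C6 at 1.54 Å (0.90), N2-Cl3 at 1.89 Å (0.88).

Where does the transition state lie? The transition state comes at 38% of the stretch of the path in which the bonds change.

What do C9-N2, C9-C6 and N2-Cl3 look like at that spot? At 38% of the stretch of the path in which the bonds change the electronic energy at B3LYP-D3(BJ)/ma-def2-SVP (with p functions on hydrogen) in a conductor-like polarizable continuum model of water is 15.7 kcal/mol above the minimum at the reactant end of the path, with C9-N2 at 1.94 Å (bond order 0.34), C9-C6 at 1.62 Å (0.66), N2-Cl3 at 2.42 Å (0.32).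

How high is the climb, then? The calculation arrives at a 15.7 kcal/mol barrier in electronic energy above the minimum at the reactant end of the path at B3LYP-D3(BJ)/ma-def2-SVP (with p functions on hydrogen) in a conductor-like polarizable continuum model of water. Right beside it stands a 23.2 kcal/mol barrier in electronic energy above the minimum at the reactant end of the path at ωB97M-V/def2-TZVP//B3LYP-D3(BJ)/ma-def2-SVP (with p functions on hydrogen) in a conductor-like polarizable continuum model of water.

How far along are the bonds at that saddle point? Judged by how far the bond changes have come at the transition state, 42% on average (under 40% early, over 60% late), the transition state is central; the per cent of the stretch says where it lies on the way, which is another measure.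

Do the bonds change together or one after the other? Along the path N2-Cl3 changes before C9-N2, and along the path C9-C6 lags behind N2-Cl3.

Now keep your eye on C9, the atom that changes partners, and read its two bonds and N2-Cl3 again. At 98% of the stretch of the path in which the bonds change the electronic energy at B3LYP-D3(BJ)/ma-def2-SVP (with p functions on hydrogen) in a conductor-like polarizable continuum model of water is 27.8 kcal/mol below the minimum at the reactant end of the path, with C9-N2 at 1.43 Å (bond order 0.96), C9-C6 at 2.14 Å (0.05), N2-Cl3 at 3.00 Å (0.01). Note that the point at 98% of that stretch is not the path's end: its energy stands 17.9 kcal/mol above the minimum at the product end of the path. The reaction comes out with a -45.7 kcal/mol reaction energy in electronic energy between the minima at the two ends of the path at B3LYP-D3(BJ)/ma-def2-SVP (with p functions on hydrogen) in a conductor-like polarizable continuum model of water. B3LYP-D3(BJ)/ma-def2-SVP puts this step's reaction energy too low: on the same geometries ωB97M-V/def2-TZVP gives -36.7 kcal/mol.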